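Can you take me through these two reactions, each on its own and then side by side?

Gladly; start with both as drawn: the first reaction is `O=C1C[N:5]=[CH:9]O1>>O=C1C[NH:5][C-:9]=[O+]1`, and the second reaction is `O=[c:1]1[n:11][cH:6]o[nH:10]1>>O=[C:1]=[N:11][CH:6]1O[NH:10]1`.

Look at the left-hand side of the first reaction. What goes in is a five-membered ring. Walking round it from the carbonyl carbon, you meet a methylene group, then N5, then C9, then the ring oxygen, which closes back onto the carbonyl carbon. The carbonyl carbon and the ring oxygen make up an ester group held inside the ring. N5 and C9 are joined by a double bond, and C9 carries a hydrogen, H9. The other hydrogens of the molecule sit on the methylene carbon.

Now read the right-hand side. H9 has moved from C9 to the neighbouring N5. N5-H9 forms, C9-H9 breaks, and N5-C9 drops to a single bond. In the transition state, N5, C9 and H9 form a ring of three atoms. The heavy atoms keep their places: the same five atoms stand in the same order around the ring on both sides, and the carbonyl group and the methylene group come through as drawn. The product carries a hydrogen on N5, a formal negative charge on C9 and a formal positive charge on the ring oxygen, which is now drawn with a double bond to C9.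

All barriers here stand at ωB97M-V/def2-TZVP on geometries from B3LYP-D3(BJ)/def2-SVP in the gas phase; each barrier is counted from the minimum at the reactant end of the path. Temperature 298.15 K; zero-point and thermal terms from a frequency calculation at B3LYP-D3(BJ)/def2-SVP. The first reaction's barrier in kcal/mol: electronic energy 73.6; with zero-point energy 69.6; enthalpy 69.6; free energy (harmonic, 1 atm) 69.5; free energy (low modes after Grimme, 1 M) 69.5.

The second reaction starts from another five-membered ring, with its atoms in a different sequence. Going round it from C1, which bears the carbonyl oxygen, you meet N11, then C6, then the ring oxygen, then N10, which closes back onto C1. The hydrogens sit on C6 and on N10, and each stays on its atom through the reaction.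

On the right-hand side the ring of five atoms has opened. N10 has left C1 and joined C6: N10-C6 forms and N10-C1 breaks. C6-N11 drops to a single bond, and C1-N11 rises to a double bond. In the transition state, N10, C6, N11 and C1 form a ring of four atoms. What stands at the end is a three-membered ring of C6, N10 and the ring oxygen. On C6 hangs a chain in which N11 is double-bonded to C1 and C1 is double-bonded to its oxygen, an isocyanate group.

From electronic energy to free energy, the second reaction's barrier in kcal/mol reads 73.6 (electronic energy), 70.8 (zero-point energy added), 70.9 (enthalpy), 70.6 (free energy, harmonic, 1 atm), 70.6 (free energy, low modes after Grimme, 1 M). A move of the standard state from 1 atm to 1 M changes neither free-energy barrier: one species goes in and one saddle point comes out in each reaction. Apart from the standard state, the last step moves the first reaction's barrier by 0.0 and the second's by 0.0 kcal/mol: the low modes' treatment after Grimme.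

Now lay the two drawings next to each other. Both start from a five-membered ring that holds a carbonyl group and a ring oxygen, and in each drawing one bond forms and one breaks. From there they part. The hydrogen shift keeps its ring of five atoms and ends with formal charges on two ring atoms, while the other reaction opens its ring and ends with a ring of three atoms and an uncharged chain. In the hydrogen shift, a hydrogen is itself one of the atoms that changes partners; in the ring change, the atoms that change partners are nitrogen and carbon. The rings differ in their make-up too: the one in the hydrogen shift holds three carbons and two other atoms, and the one in the ring change holds two carbons and three other atoms.

Taking the hydrogen shift and the ring change side by side, one or more of the bonds that form or break in the first reaction end at a hydrogen atom, in the second reaction none does; both start from one molecule and end as one; the two are paired because their electronic barriers lie within 5.0 kcal/mol, their heavy atoms within three, they share no molecule and are not of one class. In electronic energy the two barriers lie within 1.0 kcal/mol of each other; in free energy (low modes after Grimme, 1 M) the second reaction's is the higher by 1.1 kcal/mol. Step by step, the first reaction's barrier less the second's changes by -1.2 with zero-point energy, by -0.1 on the way to enthalpy, by +0.2 on the way to free energy and by 0.0 kcal/mol in the last step: together -1.1 kcal/mol, from 0.0 kcal/mol in electronic energy to -1.1 kcal/mol in free energy (low modes after Grimme, 1 M); a plus raises the first reaction's barrier against the second's. Of the four steps zero-point energy moves the gap most; that step leads in 74 of every 100 pairs of this kind (a hydrogen at the changing bonds in one reaction alone; both from one molecule to one) chosen as this one is, computed alike, in which one step leads at all. With zero-point energy the first reaction's barrier changes by -4.0 and the second reaction's by -2.8 kcal/mol: the lower step is the first reaction's.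

In the drawing of the hydrogen shift, C9-H9 breaks at the ring carbon that stands between N5 and the ring oxygen. As drawn, the first reaction starts with three bonds to hydrogen, the second with two. Above 2,500 cm-1 the first reaction has three modes in the reactant and two at the saddle point, the second two and two; in both the first count equals the number of bonds to hydrogen atoms; the first reaction has one such mode fewer at its saddle point and one bond to hydrogen that breaks, C9-H9; the second reaction has none fewer and none that breaks. The modes above 2,500 cm-1 move the first reaction's barrier by -4.6 and the second's by -0.3 kcal/mol: the first reaction's part is the lower; all other modes together move the first's by +0.6 and the second's by -2.5 kcal/mol. The zero-point step is the lower where a hydrogen is among the atoms whose bonds form or break, as in 79 of 100 pairs of this kind; here every pair of the kind is counted, whichever step leads, and only the two zero-point steps are compared. Stretches of bonds to hydrogen make up the modes above 2,500 cm-1; the first reaction's saddle point has one such stretch fewer than the reactant, that of the bond to hydrogen that breaks, and that stretch's zero-point energy comes off the barrier; the modes above 2,500 cm-1 put 4.3 kcal/mol between the two zero-point steps, and all other modes together close 3.1 kcal/mol of that gap again.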